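In `CO/[CH:2]=[CH:1]/[CH2:8][SiH:4](C)C>>CO[C@@H:2]([CH:1]=[CH2:8])[SiH:4](C)C`, the bond to be made is Si4-C2 and the bond to be broken is Si4-C8. As drawn, from left to right, this step is a 1,3-silyl shift of an allylsilane.

What is the reactant? It is a chain of three carbons, C2, C1 and C8, with a methoxy group at one end and a silyl group at the other. C2 carries the methoxy oxygen and one hydrogen, and a double bond joins it to C1. C1 carries one hydrogen and a single bond to C8, a methylene carbon. The double bond is drawn trans, with the methoxy group and C8 on opposite sides of it.

What sits on silicon? Si4 carries two methyl groups and one hydrogen, and its fourth bond goes to C8. The drawn product keeps all three of these substituents on Si4.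

What happens along the carbon chain? Si4 starts on C8 and ends on C2, the other end of the chain, with C1 between the two. C8-C1 rises to a double bond. C1-C2 drops to a single bond. The methoxy group stays on C2, and no bond to oxygen changes. Reactant and product are isomers, with no atom gained or lost.

What is new in the product? In `[CH2:8]=[CH:1][C@H:2](OC)[SiH:4](C)C`, C2 now bears Si4, the methoxy oxygen, one hydrogen and C1, four different substituents, and it is drawn as one of its two mirror forms. C8 is now a terminal methylene carbon, the end of a vinyl group on C2.

Geometries from B3LYP-D3(BJ)/def2-SVP; on them electronic energies in the gas phase, barriers from the reactant at its lowest located minimum. At M06-2X/def2-TZVP this step's barrier is 54.5 kcal/mol, at ωB97M-V/def2-TZVP 55.5 kcal/mol: a move by +1.0 kcal/mol. In its class, 34 steps computed alike, the same change comes to +1.5 kcal/mol in the median and to between +1.1 kcal/mol and +1.9 kcal/mol in eight of ten: this step lies under the lower end of that span. Add the class's median to a barrier at M06-2X/def2-TZVP: in eight of ten or more of these steps the sum lay within 0.4 kcal/mol of the barrier at ωB97M-V/def2-TZVP; on a next step of the class allow for as much. This step's own sum, 56.0 kcal/mol, misses its barrier at ωB97M-V/def2-TZVP by 0.5 kcal/mol: more than the allowance.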